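`C[N@+:9](c1cccc([N+](=O)[O-])c1)([CH2:3][C:2]#[CH:5])[O-:6]`

Which bonds change in this step, and what barrier do two calculations on one set of geometries give for it?

N9 in `C[N@+:9](c1cccc([N+](=O)[O-])c1)([CH2:3][C:2]#[CH:5])[O-:6]` bears four groups: a methyl group, a phenyl ring with a nitro group meta to N9, the propargyl chain through its methylene carbon C3, and the oxygen O6. The step leads to `C[N:9](c1cccc([N+](=O)[O-])c1)[O:6][CH:5]=[C:2]=[CH2:3]`. The step drawn here, read from left to right, is a [2,3] shift of propargylamine N-oxides to O-allenyl hydroxylamines.

As drawn, N9 carries a formal positive charge and O6 a formal negative charge, and O6 is bonded to N9 alone. C3 bears two hydrogens and joins N9 to C2. C2 is triple-bonded to C5, the terminal carbon of the chain, which bears one hydrogen. The C5-O6 bond forms, joining the oxygen to that terminal carbon, and the C3-N9 bond breaks in the same step, detaching the methylene carbon from the nitrogen. C2-C3 rises to a double bond, and the triple bond C5-C2 becomes a double bond. New in the product is an allene unit of three carbons with C2 at its centre, attached through C5 to O6. C3 is now a terminal methylene, C5 bears O6 and one hydrogen, and both formal charges on N9 and O6 are gone, with O6 now the link between N9 and C5.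

Gas phase, electronic energies, barriers from the reactant at its lowest located minimum; the geometries come from B3LYP-D3(BJ)/def2-SVP. This step's barrier reads 23.7 kcal/mol at M06-2X/def2-TZVP and 22.6 kcal/mol at ωB97M-V/def2-TZVP, a move by -1.1 kcal/mol. Computed alike, 36 steps of its class show a median move of -2.0 kcal/mol; eight of ten moves range from -2.7 kcal/mol to -1.0 kcal/mol: this step lies inside that span. With the median of the class added, the barrier at M06-2X/def2-TZVP met the one at ωB97M-V/def2-TZVP within 1.0 kcal/mol in eight of ten or more of the counted steps; the same sum and allowance serve for a next step computed alike. Left as it stands, this step's 23.7 kcal/mol at M06-2X/def2-TZVP lies 1.1 kcal/mol from its barrier at ωB97M-V/def2-TZVP; the sum with the median is 21.7 kcal/mol, 0.9 kcal/mol the distance left: within the allowance. This step belongs to the 36 steps counted.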